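I start from the drawing: `C[Se:4]c1cccc(C#N)c1.FC(F)(F)[C:1](=[O:6])[O:8][OH:5]>>C[Se@@:4](c1cccc(C#N)c1)=[O:5].FC(F)(F)[C:1]([OH:6])=[O:8]`. Se4-O5 and H5-O6 form. O5-H5 and O5-O8 break. O8-C1 rises to a double bond, and C1-O6 drops to a single bond.

The step drawn here, read from left to right, is an oxidation of a selenide to the selenoxide by a peracid. Partner A is `C[Se:4]c1cccc(C#N)c1`, which bears Se4, and partner B is `[O:6]=[C:1]([O:8][OH:5])C(F)(F)F`, which bears C1, H5, O5, O6 and O8.

I read the groups next. Se4 carries a methyl group and a benzene ring with a cyano group on it. C1 carries a trifluoromethyl group. O5 holds H5 and is joined to O8, and O6 is the carbonyl oxygen on C1. So O5 has to leave O8 and land on Se4, and H5 has to leave O5 and land on O6. O8 stays on C1.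

Which partner gives electrons? I take the orbitals now. The gap from the HOMO of partner A to the LUMO of partner B at B3LYP-D3(BJ)/def2-SVP, 4.4 eV, is smaller than the gap from the HOMO of partner B to the LUMO of partner A at B3LYP-D3(BJ)/def2-SVP, 7.0 eV. The charges are IAO charges and the bond orders are of Wiberg's kind, in the IAO basis, at B3LYP-D3(BJ)/def2-SVP. I check the selenium itself, which carries a charge of 0.24 e on Se4 at the reactant end of the path and then a charge of 0.39 e on Se4 at the transition state. Partner A has given up 0.30 e of charge at the transition state.

Now I go to the saddle point. How long are the four bonds there? The optimised structure has Se4-O5 at 2.44 Å and H5-O6 at 1.86 Å and O5-H5 at 0.99 Å and O5-O8 at 1.69 Å at the transition state. It also has a single imaginary frequency of 265i cm-1. What moves in that mode? Of the stretching of the four forming and breaking bonds in the imaginary mode, O5-O8 makes up 50%, and of the stretching of the four forming and breaking bonds in the imaginary mode, Se4-O5 makes up 49%.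

How far has each bond come? O5-O8 stands at 33% of its change in bond order at the transition state, and Se4-O5 stands at 25% of its change in bond order. On the hydrogen side, H5-O6 stands at 13% of its change in bond order, and O5-H5 stands at -4% of its change in bond order. Where does this point lie between the two ends? The transition state is early.

Which changes first along the path, O5-O8 or H5-O6? Along the path O5-O8 changes before H5-O6. And what does the hydrogen do between its two oxygens? Along the path H5-O6 and O5-H5 change together. Is there an intermediate to look for? The path runs in one stage.

I am ready for the energies. Unless the sentence names something else, read every energy as electronic energy at ωB97M-V/def2-TZVP on geometries from B3LYP-D3(BJ)/def2-SVP in the gas phase and every barrier as measured from the complex of the two partners. How high is the climb? The calculation gives a 13.4 kcal/mol barrier at ωB97M-V/def2-TZVP//B3LYP-D3(BJ)/def2-SVP in the gas phase, in electronic energy, above the complex of the two partners. Where does the step end? It ends with a reaction energy of -43.5 kcal/mol at ωB97M-V/def2-TZVP//B3LYP-D3(BJ)/def2-SVP in the gas phase, in electronic energy, between the minima at the two ends of the path.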